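`CC(=O)c1cccc([C:9]#[N+:7][S-:6])c1.C[CH:1]=[CH2:3]>>CC(=O)c1cccc([C:9]2=[N:7][S:6][C@H:1](C)[CH2:3]2)c1`

`COCc1cccc([C:9]#[N+:7][S-:6])c1.C[CH:1]=[CH2:3]>>COCc1cccc([C:9]2=[N:7][S:6][C@H:1](C)[CH2:3]2)c1`

Taken from left to right as drawn, the one reaction is a 1,3-dipolar cycloaddition of a nitrile sulfide to an alkene and so is the other.

Same in the acetyl member and the methoxymethyl member: the alkene partner, propene, with its methyl group on C1 and C3 as the methylene end. Also the same: the reacting unit of the other partner, where C9 is triple-bonded to N7 and N7 is bonded to S6, with a formal plus on N7 and a formal minus on S6. That unit is attached to a benzene ring through C9. Left-hand side, each time: these two separate molecules. Right-hand side, each time: one molecule with a new five-membered ring, holding one sulfur, one nitrogen and three carbons. Ring order, for my own reference: C9, N7, S6, C1, C3, closing back on C9. Two bonds form, alike in both members: C9-C3 and S6-C1. C3-C1 drops to a single bond. C9-N7 is triple on the left and double on the right. The formal charges on N7 and S6 are gone on the right. The one thing that differs is the group on the benzene ring: an acetyl group in the acetyl member, a methoxymethyl group in the methoxymethyl member. On both sides it stands meta to the ring carbon carrying C9. It is on none of the atoms whose bonds change and next to none of them: it is further off, with the ring carbon bearing C9 and one ring carbon beyond that in between.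

Neither the kind of energy nor the level changes: each number is an electronic reaction energy at B3LYP-D3(BJ)/def2-SVP; the four numbers rest on the structures optimised in the gas phase; lower means more negative or less positive, and a lower member is named only where the two differ by more than 1.0 kcal/mol; one definition serves both members: right-hand side less left-hand side, taken between the separate, relaxed molecules of the two sides.

The acetyl member's reaction energy in the gas phase amounts to -46.6 kcal/mol, the methoxymethyl member's to -45.3 kcal/mol; the difference comes to 1.3 kcal/mol, and the lower value belongs to the acetyl member.

In a conductor-like polarizable continuum model of toluene the acetyl member shows a reaction energy of -45.9 kcal/mol, the methoxymethyl member one of -44.7 kcal/mol; the difference comes to 1.2 kcal/mol, and the lower value belongs to the acetyl member.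

The difference, the methoxymethyl member's reaction energy less the acetyl member's, is itself a reaction energy: that of a formal exchange, the methoxymethyl member's reaction run forwards and the acetyl member's run backwards.

The step from the gas phase to the conductor-like model of toluene changes the reaction energy of the acetyl member by +0.7 kcal/mol and that of the methoxymethyl member by +0.6 kcal/mol; with its sign, the difference is +1.3 kcal/mol before and +1.2 kcal/mol after the change, 0.1 kcal/mol apart.

In this class, where 1,131 pairs of 621 reactions are counted, a pair's difference changes by a median of 0.4 kcal/mol, against 1.4 kcal/mol for a reaction energy alone, both as sizes; in eight pairs out of ten the change is 0.8 kcal/mol or less; 879 pairs can be ranked in the gas phase, and in the conductor-like model of toluene the ranking is unchanged in 854, reversed in 1 and lost, as too close, in 24; this pair is part of that count.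

If a further pair from the class is to be judged, the difference in the gas phase serves as the estimate in the conductor-like model of toluene, to within 0.8 kcal/mol eight times out of ten; of the 879 ranked pairs the ranking survives in 854; the 0.4 kcal/mol of a difference compares with 1.4 kcal/mol for a reaction energy on its own: at least double; whether the continuum model is right in itself, these counts do not say.

Carried over unchanged, this pair's difference would be off by 0.1 kcal/mol, within the 0.8 kcal/mol allowed; the ranking is the same both times: the acetyl member lies lower in the gas phase and in the conductor-like model of toluene.

How often such an estimate holds was counted on some computed cases of the class; for further cases it may hold less often.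

On the same geometries the more reliable ωB97M-V/def2-TZVP gives gas-phase reaction energies of -54.0 kcal/mol for the acetyl member and -52.7 kcal/mol for the methoxymethyl member.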